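`CC(=O)[CH:4]=[N+:6]=[N-:2].CO[C:8](C)=[CH2:7]`

Bonds to keep straight for this one: C4-C8 forms and N2-C7 forms. Those are the only new bonds, and no bond breaks outright. The partners are `CC(=O)[CH:4]=[N+:6]=[N-:2]`, where C4 carries the acetyl group and is tied through N6 to the terminal N2, and `CO[C:8](C)=[CH2:7]`, where C8 carries the methoxy and methyl groups and C7 is the plain methylene end. As drawn, C8-C7 drops to a single bond, and so does C4-N6. The product `CO[C@@:8]1(C)[C@H:4](C(C)=O)[N:6]=[N:2][CH2:7]1` holds a five-membered ring, with the acetyl-bearing C4 next to the fully substituted C8, and C7 next to N2.

At the saddle point the reacting atoms C4, N6, N2, C7 and C8 form a ring of five atoms, and the acetyl carbonyl group is s-trans to the C4-N6 bond.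

Note on how the numbers were made: the saddle point and the minima on both sides were optimised at B3LYP-D3(BJ)/def2-SVP, and every other level is a single point on those structures. Convention for these notes: energies are given in electronic energy at B3LYP-D3(BJ)/def2-SVP in the gas phase, unless something else is named, and a barrier is counted from the separated molecules.

How high is the climb from the two free molecules to the saddle point? At the geometry's own level the calculation finds a barrier of 20.1 kcal/mol in electronic energy above the separated molecules at B3LYP-D3(BJ)/def2-SVP in the gas phase. What does ring closure give back? The answer here is a -18.3 kcal/mol reaction energy in electronic energy between the separate, relaxed molecules of the two sides at B3LYP-D3(BJ)/def2-SVP in the gas phase.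

How far does the number differ once the level changes? Start with the change of basis set alone. There I get a barrier of 24.3 kcal/mol in electronic energy above the separated molecules at B3LYP-D3(BJ)/def2-TZVP//B3LYP-D3(BJ)/def2-SVP in the gas phase, beside a -12.1 kcal/mol reaction energy in electronic energy between the separate, relaxed molecules of the two sides at B3LYP-D3(BJ)/def2-TZVP//B3LYP-D3(BJ)/def2-SVP in the gas phase. As a shift, going from B3LYP-D3(BJ)/def2-SVP to B3LYP-D3(BJ)/def2-TZVP//B3LYP-D3(BJ)/def2-SVP, in electronic energy in the gas phase, raises the barrier, counted from the separated molecules, by 4.2 kcal/mol.

Next, another functional with the starting basis set. This single point has a barrier of 19.9 kcal/mol in electronic energy above the separated molecules at PBE0-D3(BJ)/def2-SVP//B3LYP-D3(BJ)/def2-SVP in the gas phase, with a -25.8 kcal/mol reaction energy in electronic energy between the separate, relaxed molecules of the two sides at PBE0-D3(BJ)/def2-SVP//B3LYP-D3(BJ)/def2-SVP in the gas phase. Against the home value, going from B3LYP-D3(BJ)/def2-SVP to PBE0-D3(BJ)/def2-SVP//B3LYP-D3(BJ)/def2-SVP, in electronic energy in the gas phase, moves the barrier, counted from the separated molecules, by 0.2 kcal/mol, which counts as about the same.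

Then a level that differs in both functional and basis set. It comes with a barrier of 22.1 kcal/mol in electronic energy above the separated molecules at M06-2X/6-31G(d)//B3LYP-D3(BJ)/def2-SVP in the gas phase and a -27.7 kcal/mol reaction energy in electronic energy between the separate, relaxed molecules of the two sides at M06-2X/6-31G(d)//B3LYP-D3(BJ)/def2-SVP in the gas phase. For the difference, going from B3LYP-D3(BJ)/def2-SVP to M06-2X/6-31G(d)//B3LYP-D3(BJ)/def2-SVP, in electronic energy in the gas phase, raises the barrier, counted from the separated molecules, by 2.0 kcal/mol.

One level remains. Computed there are a barrier of 26.0 kcal/mol in electronic energy above the separated molecules at ωB97M-V/def2-TZVP//B3LYP-D3(BJ)/def2-SVP in the gas phase and a -24.1 kcal/mol reaction energy in electronic energy between the separate, relaxed molecules of the two sides at ωB97M-V/def2-TZVP//B3LYP-D3(BJ)/def2-SVP in the gas phase. Relative to where I started, going from B3LYP-D3(BJ)/def2-SVP to ωB97M-V/def2-TZVP//B3LYP-D3(BJ)/def2-SVP, in electronic energy in the gas phase, raises the barrier, counted from the separated molecules, by 6.0 kcal/mol.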